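Two bonds have to break in `C[C:4]1(C)[N:9]=[N:5][C:2](CCC#N)(CCC#N)[S:8]1>>C[C:4](C)=[S+:8][C-:2](CCC#N)CCC#N.[N:9]#[N:5]`: C4-N9 and N5-C2.

As drawn, from left to right, this step is a loss of dinitrogen from a 2,5-dihydro-1,3,4-thiadiazole to a reactive thiocarbonyl ylide, which goes on to a thiirane in the Barton-Kellogg olefination.

What is the molecule on the left? It is one neutral five-membered ring that holds one sulfur, two nitrogens and two carbons. The two nitrogens, N9 and N5, stand side by side in that ring and are joined by a double bond.

What sits at the two carbons that part from nitrogen? C4 bears two methyl groups. C2 bears two identical chains, each of two methylene units that end in a cyano group. Neither C4 nor C2 carries a hydrogen.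

What stands on the right? Two separate molecules stand there, against one on the left. The first is `[N:9]#[N:5]`, dinitrogen, built from N9 and N5, and N9-N5 rises to a triple bond. The second is `C[C:4](C)=[S+:8][C-:2](CCC#N)CCC#N`, an open chain, and in it C4-S8 rises to a double bond. With both nitrogens gone from the skeleton, no ring remains.

Does any new pair of atoms become bonded? None does: each of the two bonds named above joins atoms that were already neighbours in the ring.

Where do the formal charges lie? S8 bears a formal positive charge and C2 a formal negative charge, and the open chain as a whole is neutral.

A reaction energy here is the product side's energy less the reactant side's, taken between the separate, relaxed molecules of the two sides; everything here is at B3LYP-D3(BJ)/def2-SVP in the gas phase, the geometries and harmonic frequencies too; in this class one molecule becomes two; each species counts as an ideal gas at 1 atm, 298.15 K. This step's reaction energy: 16.1 kcal/mol in electronic energy, 0.9 kcal/mol in free energy; the correction is -15.2 kcal/mol. By itself the entropy term is -12.2 kcal/mol: each of the two products has translation and rotation of its own, where the one reactant had a single share; the rest of the correction, -3.0 kcal/mol, is zero-point energy and thermal enthalpy. For the 8,144 computed steps of whatever class in which one molecule becomes two, the largest with 24 non-hydrogen atoms, the median of the corrections is -15.1 kcal/mol and four in five fall between -17.1 kcal/mol and -13.3 kcal/mol; where no class is known, take 15.1 kcal/mol off the electronic reaction energy and keep a margin of 2.0 kcal/mol. That margin comes from the steps counted, most of which lose a small molecule, and does not hold for every class: many steps that split a molecule take off about 18 kcal/mol. In this one class 31 steps are counted: median correction -15.2 kcal/mol, four fifths of them between -16.4 kcal/mol and -14.6 kcal/mol; the step told here stands inside that range. To estimate the reaction energy in free energy of a further step of this class, take 15.2 kcal/mol off its electronic reaction energy and allow 1.2 kcal/mol (how far that range reaches from its median); it is the correction's spread that the margin measures: how accurate the reaction energy is at this level is another matter. For this step the coarser estimate is 1.0 kcal/mol, the computed value 0.9 kcal/mol: 0.1 kcal/mol away, inside the coarser rule's margin of 2.0 kcal/mol. With the class's median, 16.1 kcal/mol less 15.2 kcal/mol, the estimate for this step, 0.9 kcal/mol, meets the computed value to the tenth; here the class's rule comes nearer.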